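`C/[CH:9]=[CH:5]/[CH:8]=[CH2:4].O=C/[CH:2]=[CH:3]/C(F)(F)F`

What does swapping the methyl group on C9 of the diene for a trifluoromethyl group do to this cycloaddition?

Start with the drawing of the methyl member: `C/[CH:9]=[CH:5]/[CH:8]=[CH2:4].O=C/[CH:2]=[CH:3]/C(F)(F)F>>C[C@H:9]1[CH:5]=[CH:8][CH2:4][C@@H:2](C=O)[C@@H:3]1C(F)(F)F`. The diene is `[CH2:4]=[CH:8]/[CH:5]=[CH:9]/C`, and its methyl group sits on C9, at one end of the four carbons C9, C5, C8 and C4. The dienophile is `O=C/[CH:2]=[CH:3]/C(F)(F)F`, with a formyl group on C2 and a trifluoromethyl group on C3. C4-C2 forms and C9-C3 forms, so a ring of six atoms closes. The group that changes stands on C9, an atom that gains a bond, and that new bond ends on C3, the carbon bearing the dienophile's trifluoromethyl group. In the other member the diene is `C=C/C=C/C(F)(F)F`, and the dienophile stays the same.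

From these structures the forecaster reasoned that the formyl and trifluoromethyl groups would pull density out of the dienophile's double bond. It expected a methyl group on C9 to push density into the diene and narrow the orbital gap to the dienophile. A trifluoromethyl group on C9 should withdraw density and widen that gap. The forecaster thought that two trifluoromethyl groups on neighbouring ring atoms would repel each other at the forming bond. That repulsion should add to the electronic effect, and the forecaster concluded that the methyl member would have the lower barrier, with a clear gap.

What follows is electronic energy at ωB97M-V/def2-TZVP on geometries from B3LYP-D3(BJ)/def2-SVP in the gas phase wherever nothing else is named, with each barrier counted from the separated molecules. The blind forecast that the methyl member would have the lower barrier holds: the barrier in electronic energy above the separated molecules at ωB97M-V/def2-TZVP//B3LYP-D3(BJ)/def2-SVP in the gas phase for the methyl member, 15.1 kcal/mol, is lower than that for the trifluoromethyl member, 18.0 kcal/mol. As for the size of the gap, the blind forecast of 4.0 kcal/mol for the gap by which the methyl member would lie below the other, both barriers taken in electronic energy above the separated molecules at ωB97M-V/def2-TZVP//B3LYP-D3(BJ)/def2-SVP in the gas phase, came out 1.1 kcal/mol too large, which counts as a hit. Going from the methyl member to the trifluoromethyl member, the barrier in electronic energy above the separated molecules at ωB97M-V/def2-TZVP//B3LYP-D3(BJ)/def2-SVP in the gas phase of the trifluoromethyl member lies 2.9 kcal/mol above that of the methyl member.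

Now to each transition state. The bond to ask about next is C9-C3, the one that ends on the changed atom. In the methyl member, C4-C2 at the transition state of the methyl member, 2.34 Å, is longer than C9-C3, 2.21 Å. In the trifluoromethyl member, C4-C2 at the transition state of the trifluoromethyl member, 2.32 Å, is longer than C9-C3, 2.22 Å. Side by side, the two members are about the same in the C4-C2 distance, the C9-C3 distance, the charge on C4 and the charge on C2, all at the transition state.

The charges come next. The charges are IAO charges and the bond orders are of Wiberg's kind, in the IAO basis, at B3LYP-D3(BJ)/def2-SVP. On C9 itself, the atom that carries the change, the charge on C9 at the transition state of the trifluoromethyl member, -0.18 e, is more negative than that at the transition state of the methyl member, -0.08 e. On C3, the methyl member has a charge of -0.19 e on C3 at the transition state of the methyl member, and the trifluoromethyl member has a charge of -0.17 e on C3 at the transition state of the trifluoromethyl member. The transition state is early in both members.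

The step ends in the closed ring of six atoms, and the reaction energy in electronic energy between the separate, relaxed molecules of the two sides at ωB97M-V/def2-TZVP//B3LYP-D3(BJ)/def2-SVP in the gas phase for the methyl member, -46.6 kcal/mol, and that for the trifluoromethyl member, -46.8 kcal/mol, are about the same.

There remains the method that supplied the geometries. The barrier in electronic energy above the separated molecules at B3LYP-D3(BJ)/def2-SVP in the gas phase for the trifluoromethyl member, 9.4 kcal/mol, is higher than that for the methyl member, 7.2 kcal/mol.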